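`CS(=O)(=O)[C:5]([CH:1]=[CH2:2])=[CH2:3].O=C[C:4](Cl)=[CH2:9]`

Six atoms carry every change in this step: C1, C2, C9, C4, C3 and C5, which at the saddle point form a ring of six atoms, endo, with the diene s-cis. The diene is `CS(=O)(=O)[C:5]([CH:1]=[CH2:2])=[CH2:3]`, with the methylsulfonyl group on C5. Its partner is `O=C[C:4](Cl)=[CH2:9]`, where C4 bears both the chlorine and the formyl group.

What must happen to reach `CS(=O)(=O)[C:5]1=[CH:1][CH2:2][CH2:9][C@@:4](Cl)(C=O)[CH2:3]1`? C2-C9 forms and C3-C4 forms. C2-C1, C5-C3 and C9-C4 each drop to a single bond, while C1-C5 rises to a double bond. The drawn product is a cyclohexene.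

Where do the structures come from? The saddle point and the minima on both sides were optimised at B3LYP-D3(BJ)/def2-SVP in the gas phase; every other level named below is a single point on those structures.

How are the energies counted? The convention is this: unless something else is named, an energy here is an electronic energy at B3LYP-D3(BJ)/def2-SVP in the gas phase, and a barrier is counted from the separated molecules.

How high is the saddle point at the level of its own optimisation? The calculation finds a barrier in electronic energy above the separated molecules at B3LYP-D3(BJ)/def2-SVP in the gas phase that comes to 4.6 kcal/mol.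

What do the two levels with the same functional name and no dispersion term give? One yields a barrier in electronic energy above the separated molecules at B3LYP/6-31G(d)//B3LYP-D3(BJ)/def2-SVP in the gas phase that comes to 14.4 kcal/mol. The other yields a barrier in electronic energy above the separated molecules at B3LYP/def2-SVP//B3LYP-D3(BJ)/def2-SVP in the gas phase that comes to 14.5 kcal/mol.

What comes next in the series of names? There is a barrier in electronic energy above the separated molecules at M06-2X/6-31G(d)//B3LYP-D3(BJ)/def2-SVP in the gas phase that comes to 9.3 kcal/mol. Beside it stands a barrier in electronic energy above the separated molecules at M06-2X/6-311+G(d,p)//B3LYP-D3(BJ)/def2-SVP in the gas phase that comes to 10.0 kcal/mol. The remaining single point has a barrier in electronic energy above the separated molecules at ωB97X-D/def2-SVP//B3LYP-D3(BJ)/def2-SVP in the gas phase that comes to 9.8 kcal/mol.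

What does the step release? The computed answer begins with a reaction energy of -51.6 kcal/mol in electronic energy between the separate, relaxed molecules of the two sides at B3LYP-D3(BJ)/def2-SVP in the gas phase. Then come a reaction energy of -42.6 kcal/mol in electronic energy between the separate, relaxed molecules of the two sides at B3LYP/6-31G(d)//B3LYP-D3(BJ)/def2-SVP in the gas phase and a reaction energy of -42.8 kcal/mol in electronic energy between the separate, relaxed molecules of the two sides at B3LYP/def2-SVP//B3LYP-D3(BJ)/def2-SVP in the gas phase. The list goes on with a reaction energy of -56.6 kcal/mol in electronic energy between the separate, relaxed molecules of the two sides at M06-2X/6-31G(d)//B3LYP-D3(BJ)/def2-SVP in the gas phase and a reaction energy of -53.7 kcal/mol in electronic energy between the separate, relaxed molecules of the two sides at M06-2X/6-311+G(d,p)//B3LYP-D3(BJ)/def2-SVP in the gas phase. It ends with a reaction energy of -58.5 kcal/mol in electronic energy between the separate, relaxed molecules of the two sides at ωB97X-D/def2-SVP//B3LYP-D3(BJ)/def2-SVP in the gas phase.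

How does each barrier stand against that of the optimisation level? In electronic energy in the gas phase, the change from B3LYP-D3(BJ)/def2-SVP to B3LYP/6-31G(d)//B3LYP-D3(BJ)/def2-SVP raises the barrier, counted from the separated molecules, by 9.8 kcal/mol. In electronic energy in the gas phase, the change from B3LYP-D3(BJ)/def2-SVP to B3LYP/def2-SVP//B3LYP-D3(BJ)/def2-SVP raises the barrier, counted from the separated molecules, by 9.9 kcal/mol. In electronic energy in the gas phase, the change from B3LYP-D3(BJ)/def2-SVP to M06-2X/6-31G(d)//B3LYP-D3(BJ)/def2-SVP raises the barrier, counted from the separated molecules, by 4.7 kcal/mol. In electronic energy in the gas phase, the change from B3LYP-D3(BJ)/def2-SVP to M06-2X/6-311+G(d,p)//B3LYP-D3(BJ)/def2-SVP raises the barrier, counted from the separated molecules, by 5.5 kcal/mol. In electronic energy in the gas phase, the change from B3LYP-D3(BJ)/def2-SVP to ωB97X-D/def2-SVP//B3LYP-D3(BJ)/def2-SVP raises the barrier, counted from the separated molecules, by 5.3 kcal/mol.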